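`FC(F)(F)[C:8]#[N+:9][O-:3].N#CC/[N:6]=[CH:4]/c1ccccc1`

Both reactions use the same partner, `N#CC/[N:6]=[CH:4]/c1ccccc1`, and both make the same drawn change: C8 of the other molecule bonds to N6, O3 of that molecule bonds to C4, and a five-membered ring closes. For the trifluoromethyl member the reaction reads `FC(F)(F)[C:8]#[N+:9][O-:3].N#CC/[N:6]=[CH:4]/c1ccccc1>>N#CC[N:6]1[C:8](C(F)(F)F)=[N:9][O:3][C@@H:4]1c1ccccc1`. In each member two bonds form, C8-N6 and O3-C4, while C8-N9 drops from a triple to a double bond and N6-C4 drops to a single bond.

One thing differs: the group on C8. The hydrogen member starts from `[CH:8]#[N+:9][O-:3]`, the trifluoromethyl member from `[O-:3][N+:9]#[C:8]C(F)(F)F`. The group stands directly on an atom that gains a bond, and O3, at the other end of the same unit, lies two bonds away from C8.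

This leaves several questions open. What does the exchange do to the barrier? Does C8-N6, the new bond at the varied carbon, differ in progress at the transition state? Does O3-C4, at the other end of the unit, differ? What charge sits on C8 itself? And where does each step end?

As for conventions, here the level is ωB97M-V/def2-TZVP//B3LYP-D3(BJ)/def2-SVP in the gas phase, energies are told in electronic energy and a barrier is measured from the separated molecules, save where something else is named. On the barrier itself, the calculation finds that going from the hydrogen member to the trifluoromethyl member lowers the barrier in electronic energy above the separated molecules at ωB97M-V/def2-TZVP//B3LYP-D3(BJ)/def2-SVP in the gas phase by 1.4 kcal/mol, from 12.1 kcal/mol to 10.7 kcal/mol.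

Now the two transition states, where bond orders are Wiberg bond orders in the IAO basis and charges are IAO charges, at B3LYP-D3(BJ)/def2-SVP. Attention goes to C8-N6, the new bond at the varied carbon, and to C4, the carbon that takes up O3. For these, the two members are about the same in the share of its change in bond order that C8-N6 has made and the charge on C4, all at the transition state.

How far has O3-C4 come? O3-C4 has made 17% of its change in bond order at the transition state of the hydrogen member, and O3-C4 has made 12% of its change in bond order at the transition state of the trifluoromethyl member. Within the trifluoromethyl member, at the transition state of the trifluoromethyl member, O3-C4 is less advanced than C8-N6. Along the path, the transition state is early in both members.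

At C8 itself, the charge on C8 at the transition state of the hydrogen member, -0.09 e, is more negative than that at the transition state of the trifluoromethyl member, -0.02 e. Two other reacting atoms remain, O3 and N6. The hydrogen member shows -0.36 e on O3 at the transition state of the hydrogen member and -0.24 e on N6. The trifluoromethyl member shows -0.34 e on O3 at the transition state of the trifluoromethyl member and -0.22 e on N6.

The hydrogen member ends in `N#CCN1C=NO[C@H]1c1ccccc1`, the trifluoromethyl member in `N#CCN1C(C(F)(F)F)=NO[C@@H]1c1ccccc1`. Comparing the two ends, the reaction energy in electronic energy between the separate, relaxed molecules of the two sides at ωB97M-V/def2-TZVP//B3LYP-D3(BJ)/def2-SVP in the gas phase for the hydrogen member, -40.0 kcal/mol, is higher than that for the trifluoromethyl member, -45.2 kcal/mol.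

One other pair of barriers remains: the barrier in electronic energy above the separated molecules at B3LYP-D3(BJ)/def2-SVP in the gas phase for the trifluoromethyl member, 4.3 kcal/mol, is lower than that for the hydrogen member, 7.9 kcal/mol.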